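Four bonds to track in `N#CC[S:8](=O)CC#N.N#Cc1ccc([C:7](=[O:3])[O:9][OH:4])cc1>>N#CC[S:8](=O)(CC#N)=[O:4].N#Cc1ccc([C:7]([OH:3])=[O:9])cc1`: S8-O4 forms, H4-O3 forms, O4-H4 breaks, O4-O9 breaks. I read the left side. S8 is the sulfur of the sulfoxide, and it carries one oxygen and two methylene groups, each with a cyano group on it. On the peracid, the chain runs from C7 through O9 to O4, and O4 carries H4. O3 is the carbonyl oxygen on C7. The ring and its cyano group are the same on both sides. Now the right side. O4 sits on S8 as a second doubly bonded oxygen. The former H4 sits on O3. O9 stands on C7 as the new carbonyl oxygen. O9-C7 rises to a double bond, and C7-O3 drops to a single bond. So O4 goes over to S8, and H4 goes over from O4 to O3.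

The step drawn here, read from left to right, is an oxidation of a sulfoxide to a sulfone by a peracid. The barrier is computed for the neutral sulfoxide and the neutral peracid in the gas phase, so it gives no rate, and this step alone does not show how a sulfoxide compares with its sulfide.

I fix the terms before any number. The setting, unless another is named: electronic energy, B3LYP-D3(BJ)/def2-SVP, the gas phase, with a barrier measured from the complex of the two partners. By bond order is meant the Wiberg bond order in the IAO basis, by charge the IAO charge. I keep three questions open: how high, where, and in what sequence. I walk the path from the reactant end and watch S8-O4, H4-O3, O4-H4 and O4-O9. In the calculation, 26% into the stretch of the path in which the bonds change, the electronic energy at B3LYP-D3(BJ)/def2-SVP in the gas phase stands at 18.2 kcal/mol above the complex of the two partners; S8-O4 is 2.21 Å long (bond order 0.19), H4-O3 is 1.63 Å long (0.14), O4-H4 is 1.00 Å long (0.72), O4-O9 is 1.62 Å long (0.75).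

Where does the transition state lie? 47% of the stretch of the path in which the bonds change lies before the transition state. How high does it stand? The climb comes out as a 21.9 kcal/mol barrier above the complex of the two partners, in electronic energy at B3LYP-D3(BJ)/def2-SVP in the gas phase. Beside it stands a 29.8 kcal/mol barrier above the complex of the two partners, in electronic energy at ωB97M-V/def2-TZVP//B3LYP-D3(BJ)/def2-SVP in the gas phase. Is that point early or late? Early or late is judged here by the bond orders: on average the four forming and breaking bonds have come 29% of their way at the transition state (early under 40%, late over 60%), which makes it early; the place on the way, in per cent of the stretch, is a second measure.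

How does O4-O9 stand against the other three bonds at the transition state? At the transition state, S8-O4 is less advanced than O4-O9, and O4-O9 is further along than H4-O3 at the transition state. At the transition state, O4-H4 is less advanced than O4-O9. And the two bonds at H4? H4-O3 and O4-H4 are about equally far along at the transition state.

Do the bonds change together or one after the other? Along the path S8-O4 lags behind O4-O9, and along the path H4-O3 lags behind O4-O9. Along the path O4-O9 changes before O4-H4, and along the path H4-O3 and O4-H4 change together. The path has a single stage.

Now I go on along the path and look again at S8-O4 and H4-O3. On the computed path, 97% into the stretch of the path in which the bonds change, the electronic energy at B3LYP-D3(BJ)/def2-SVP in the gas phase stands at 18.9 kcal/mol below the complex of the two partners; S8-O4 is 1.61 Å long (bond order 1.03), H4-O3 is 1.00 Å long (0.70), O4-H4 is 1.59 Å long (0.15), O4-O9 is 2.25 Å long (0.04). From the point at 97% of that stretch the energy has 37.9 kcal/mol yet to fall to the minimum at the product end of the path. The calculation gives a -56.8 kcal/mol reaction energy between the minima at the two ends of the path, in electronic energy at B3LYP-D3(BJ)/def2-SVP in the gas phase. A basis as small as def2-SVP describes oxidised sulfur poorly. On the same geometries the more reliable ωB97M-V/def2-TZVP gives this step a reaction energy of -71.7 kcal/mol.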